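In `CO[CH:9]=[C:6]=O.CC(C)C=[C:1]=[O:7]>>CO[C@H:9]1[C:6](=O)[O:7]/[C:1]1=C\C(C)C`, the bonds C9-C1 and C6-O7 have to be made, and the double bonds C9-C6 and C1-O7 have to give way to single bonds.

The step drawn here, read from left to right, is a [2+2] cycloaddition of two ketenes to a 4-alkylidene beta-lactone (the diketene type).

The left-hand molecule, `CO[CH:9]=[C:6]=O`, is methoxyketene. C9 carries a methoxy group and one hydrogen, and it is double-bonded to C6, the carbonyl carbon of this ketene. The right-hand molecule, `CC(C)C=[C:1]=[O:7]`, is isopropylketene. Its carbonyl carbon is C1, double-bonded to O7 on one side and, on the other, to a carbon that carries one hydrogen and the isopropyl group.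

Two bonds form, and each joins one ketene to the other. C9-C1 forms between the methoxy-bearing carbon of methoxyketene and the carbonyl carbon of isopropylketene. C6-O7 forms between the carbonyl carbon of methoxyketene and the oxygen of isopropylketene. C9-C6 drops to a single bond, and C1-O7 drops to a single bond. No bond is severed in the drawing, and every atom of both ketenes stays in the product.

What is new in `CO[C@H:9]1[C:6](=O)[O:7]/[C:1]1=C\C(C)C` is a four-membered ring of three carbons and one oxygen. Around it run C9, C6, O7 and C1. C9 now bears the methoxy group and its hydrogen and is a stereocentre. C6 keeps its carbonyl oxygen, O7 is the ring oxygen, and C1 bears a double bond outside the ring, drawn with the isopropyl group cis to O7.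

In this class two molecules meet at the saddle point; level, geometries and harmonic frequencies: B3LYP-D3(BJ)/def2-SVP, gas phase; both barriers count from the separated molecules. The energy that vibrations keep at absolute zero, the zero-point energy, differs between starting point and saddle point: that difference is added. 12.1 kcal/mol in electronic energy, 13.3 kcal/mol with zero-point energy: a correction of +1.2 kcal/mol. 272 reactions of the class are counted: their median correction is +1.3 kcal/mol, and four of five run from +0.8 kcal/mol to +1.9 kcal/mol. For a further reaction of the class: its electronic barrier plus 1.3 kcal/mol, margin 0.6 kcal/mol: enough in at least four of five counted reactions. Here: 12.1 kcal/mol plus 1.3 kcal/mol makes 13.4 kcal/mol, against 13.3 kcal/mol computed: 0.1 kcal/mol apart, inside the margin.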